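Student: When this nitrile sulfide meets an aromatic aldehyde, which bonds change, and how high is the barrier on the way?

Tutor: Let us take the drawing first and go slowly. In `CCC(=O)[C:8]#[N+:6][S-:9]` C8 carries a propanoyl group and a triple bond to N6. N6 bears the formal positive charge, and its neighbour S9 bears the formal negative charge. So the two ends of this three-atom unit are C8 and S9. In `Fc1cccc([CH:7]=[O:2])c1` C7 is the aldehyde carbon: it holds one hydrogen, a benzene ring with a fluorine substituent, and the double bond to O2.

The whole step reads `CCC(=O)[C:8]#[N+:6][S-:9].Fc1cccc([CH:7]=[O:2])c1>>CCC(=O)[C:8]1=[N:6][S:9][C@@H:7](c2cccc(F)c2)[O:2]1`. Two bonds form: C8-O2 joins one end of the unit to the aldehyde oxygen, and S9-C7 joins the sulfur to the aldehyde carbon. O2-C7 drops to a single bond. C8-N6 is drawn as a triple bond on the left and as a double bond on the right. The product `CCC(=O)[C:8]1=[N:6][S:9][C@@H:7](c2cccc(F)c2)[O:2]1` holds a five-membered ring. Walking round that ring from C8, one meets N6, S9, C7 and O2, and O2 closes back onto C8. The propanoyl group stays on C8 and the fluorophenyl ring stays on C7, both unchanged in the drawing.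

The step drawn here, read from left to right, is a 1,3-dipolar cycloaddition of a nitrile sulfide to a carbonyl group.

The drawing has taken us as far as it can, and we now turn to the calculation. Here, energies are given in electronic energy at B3LYP-D3(BJ)/def2-SVP in the gas phase and a barrier is counted from the complex of the two partners, unless something else is named. Also, bond orders are Wiberg bond orders in the IAO basis and charges are IAO charges. The path runs in one stage.

Let us follow that path from the reactant end. Look at the pair C8 and O2, and at the pair S9 and C7. 4% into the stretch of the path in which the bonds change, the electronic energy at B3LYP-D3(BJ)/def2-SVP in the gas phase stands at 4.1 kcal/mol above the complex of the two partners; C8-O2 is 2.49 Å long (bond order 0.04), S9-C7 is 2.97 Å long (0.08).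

Where does the transition state lie? The transition state comes at 50% of the stretch of the path in which the bonds change.

How high does it stand? Its climb comes out in the calculation as a barrier of 12.3 kcal/mol in electronic energy above the complex of the two partners at B3LYP-D3(BJ)/def2-SVP in the gas phase. Beside it stands a barrier of 12.7 kcal/mol in electronic energy above the complex of the two partners at ωB97M-V/def2-TZVP//B3LYP-D3(BJ)/def2-SVP in the gas phase.

How far have the two forming bonds come at the transition state? The two forming bonds have made 36% of their change in bond order at the transition state, on average: by that measure (under 40% early, over 60% late) it is early; where it lies on the way, in per cent of the stretch, is another measure.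

Now look again at C8-O2 and S9-C7, the two forming bonds. 98% into the stretch of the path in which the bonds change, the electronic energy at B3LYP-D3(BJ)/def2-SVP in the gas phase stands at 12.4 kcal/mol below the complex of the two partners; C8-O2 is 1.39 Å long (bond order 0.99), S9-C7 is 2.06 Å long (0.83).

Next, the point at 98% of that stretch is not the path's end: its energy stands 4.0 kcal/mol above the minimum at the product end of the path. The step has a reaction energy of -16.4 kcal/mol in electronic energy between the minima at the two ends of the path at B3LYP-D3(BJ)/def2-SVP in the gas phase. With the geometries unchanged, a better level, ωB97M-V/def2-TZVP, gives this step a reaction energy of -28.5 kcal/mol.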